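Both ends of this step carry the same atoms, the same bonds and the same drawing, and we write that drawing once: `[C:5]([N:3]1[CH2:2]C[C@@H]([CH2:1]1)c1ccc(OC)c(OC2CCCC2)c1)(=[O:4])[O:6]C`. OrbMol v2 (a neural network potential) gave both geometries and energies. We read the structure from the ring outward. A pyrrolidine ring holds N3 between two methylene carbons, C1 and C2, and C1 sits beside the ring carbon that carries the aryl group. That aryl group is a benzene ring with a methoxy group and, on the neighbouring ring carbon, a cyclopentyloxy group. On N3 sits a methyl carbamate: C5 bears the carbonyl oxygen O4 and the ester oxygen O6, and O6 carries a methyl group. The motion is a rotation around the bond from carbon to nitrogen of a carbamate. Turning about C5-N3 carries O4 and O6 past C1 and C2. Which ring carbon faces O4 at each end? Where do C1 and C2 stand at the top? Does N3 keep its three bonds in one plane on the way over? What happens to C5-N3 and to the two bonds from C5 to oxygen? What does the climb cost, and where does it end? C2 and C1 trade places: C2 is on the side of O4 in the first minimum, C1 in the second minimum. The torsion O4-C5-N3-C2 reads 58° at the transition state, against about -5° in the first minimum and about 160° in the second minimum. At the transition state the torsion angle O4-C5-N3-C1 comes to -60°; it is about -170° in the first minimum and about 15° in the second minimum. At the saddle point C2 and C1 straddle the carbonyl plane and lean toward O4. In the first minimum C5-N3 is 1.35 Å, at the saddle point 1.42 Å, in the second minimum 1.35 Å. In the first minimum the angle sum at N3 is 359°, at the transition state about 330°, in the second minimum 353°. C5-O4 moves from 1.22 Å through 1.21 Å in the transition state to 1.22 Å. At the transition state C5-O6 measures 1.33 Å; it is 1.35 Å in the first minimum and 1.35 Å in the second minimum. OrbMol v2 imitates ωB97M-V/def2-TZVPD. We turn now to the energies. Barriers count from the starting minimum, as gas-phase electronic energy. The carbamate faces a climb of 16.4 kcal/mol to the saddle point. The path was followed from one initial conformer. The step ends 2.8 kcal/mol above its start, and the second minimum then faces a barrier of 13.6 kcal/mol for the way back. Only one of the two paths over the top was followed.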